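In `CC[C:2](=O)[O:4]/[C:9](C)=[CH:8]\[C:5](C(F)(F)F)=[O:3]>>CC[C:2](=O)[O:3]/[C:5](C(F)(F)F)=[CH:8]\[C:9](C)=[O:4]`, one bond has to form, O3-C2, and one has to break, O4-C2. As drawn, from left to right, this step is a 1,5-shift of an acyl group between the two oxygens of an enol ester of a 1,3-dicarbonyl compound.

Read from the drawing, the acyl carbon C2 carries an ethyl group and a doubly bonded oxygen on both sides of the arrow; only its third partner differs. In the reactant, O4 links C2 to C9, a carbon that bears the methyl group and is doubly bonded to C8. C8 in turn is joined to C5, which bears the trifluoromethyl group and the carbonyl oxygen O3. In the product the two oxygens have exchanged roles: O3 links C2 to C5, C5 is doubly bonded to C8, and C9 is the carbonyl carbon with O4. The chain between the two oxygens therefore has to rewrite its bonds as well: C5-C8 rises to a double bond, C9-O4 rises to a double bond, O3-C5 drops to a single bond and C8-C9 drops to a single bond. The methyl group at one end and the trifluoromethyl group at the other make the two ends different, so reactant and product are distinct molecules.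

Three things remain open. How high is the saddle point between the two structures? How does that height move with the method of calculation and with the surrounding medium? And where, in energy, does the path end?

A height needs a convention: unless something else is named, an energy here is an electronic energy at ωB97M-V/def2-TZVP on geometries from B3LYP-D3(BJ)/def2-SVP in the gas phase, and a barrier is counted from the reactant at its lowest located minimum. The path from reactant to product crosses a barrier of 15.6 kcal/mol in electronic energy above the reactant at its lowest located minimum at ωB97M-V/def2-TZVP//B3LYP-D3(BJ)/def2-SVP in the gas phase.

The same saddle point carries other numbers once the energy is evaluated anew on the same geometries. The barrier in electronic energy above the reactant at its lowest located minimum in the gas phase, always with the saddle point and the minima on both sides as optimised at B3LYP-D3(BJ)/def2-SVP, comes to 13.4 kcal/mol at B3LYP-D3(BJ)/def2-SVP, 17.8 kcal/mol at M06-2X/6-31G(d), 13.7 kcal/mol at PBE0-D3(BJ)/def2-TZVP, 16.4 kcal/mol at ωB97X-D/def2-TZVP and 15.6 kcal/mol at ωB97M-V/def2-TZVP. Taking the geometry's own method as the reference gives three shifts. Set against B3LYP-D3(BJ)/def2-SVP, M06-2X/6-31G(d)//B3LYP-D3(BJ)/def2-SVP raises the barrier, counted from the reactant at its lowest located minimum, by 4.4 kcal/mol, both in electronic energy in the gas phase; set against B3LYP-D3(BJ)/def2-SVP, ωB97X-D/def2-TZVP//B3LYP-D3(BJ)/def2-SVP raises the barrier, counted from the reactant at its lowest located minimum, by 3.1 kcal/mol, both in electronic energy in the gas phase. Set against B3LYP-D3(BJ)/def2-SVP, PBE0-D3(BJ)/def2-TZVP//B3LYP-D3(BJ)/def2-SVP moves the barrier, counted from the reactant at its lowest located minimum, by 0.3 kcal/mol, which counts as about the same, both in electronic energy in the gas phase.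

The medium is a further setting, varied here with the geometry's own method, two continuum models and two solvents. Going from the gas phase to a conductor-like polarizable continuum model of acetonitrile at B3LYP-D3(BJ)/def2-SVP, in electronic energy, moves the barrier, counted from the reactant at its lowest located minimum, by 1.0 kcal/mol, which counts as about the same; going from the gas phase to the SMD (solvation model based on density) continuum model of acetonitrile at B3LYP-D3(BJ)/def2-SVP, in electronic energy, moves the barrier, counted from the reactant at its lowest located minimum, by 0.7 kcal/mol, which counts as about the same. For the other solvent, going from the gas phase to a conductor-like polarizable continuum model of toluene at B3LYP-D3(BJ)/def2-SVP, in electronic energy, moves the barrier, counted from the reactant at its lowest located minimum, by 0.5 kcal/mol, which counts as about the same; going from the gas phase to the SMD (solvation model based on density) continuum model of toluene at B3LYP-D3(BJ)/def2-SVP, in electronic energy, moves the barrier, counted from the reactant at its lowest located minimum, by 0.2 kcal/mol, which counts as about the same.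

That leaves the end of the path. The path ends on a reaction energy in electronic energy between the minima at the two ends of the path at B3LYP-D3(BJ)/def2-SVP in the gas phase that comes to 1.3 kcal/mol. The step has a reaction energy in electronic energy between the minima at the two ends of the path at ωB97M-V/def2-TZVP//B3LYP-D3(BJ)/def2-SVP in the gas phase that comes to 1.0 kcal/mol.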